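In `O=[C:8]1[CH2:6][C:7](c2ccoc2)=[CH:5][CH2:1][O:3]1>>O=[C:8]=[O:3].c1cc([C:7](=[CH2:6])[CH:5]=[CH2:1])co1`, the bonds to be broken are C6-C8 and C1-O3.

The step drawn here, read from left to right, is a retro-hetero-Diels-Alder loss of carbon dioxide from a 3,6-dihydro-2-pyranone to a diene.

The reactant `O=[C:8]1[CH2:6][C:7](c2ccoc2)=[CH:5][CH2:1][O:3]1` is a six-membered cyclic ester. Its ring runs from the carbonyl carbon C8 through the methylene carbon C6, the alkene carbons C7 and C5 and the methylene carbon C1 to the ring oxygen O3, which is bonded back to C8. C8 also carries a carbonyl oxygen outside the ring; this atom has no label and keeps its double bond to C8. C7 carries the furan ring, joined through a ring carbon one atom removed from the furan oxygen. C5 carries one hydrogen, and C6 and C1 carry two hydrogens each. The ring double bond is C7-C5, with a methylene carbon on either side of it. C6-C8 links one of these methylene carbons to the carbonyl carbon, and C1-O3 links the other to the ring oxygen. Both are single bonds of the ring, and no bond forms between atoms that were apart. C6-C7 rises to a double bond, C5-C1 rises to a double bond, O3-C8 rises to a double bond, and C7-C5 drops to a single bond. The six ring atoms end up in two molecules: carbon dioxide `O=[C:8]=[O:3]`, in which C8 now bears O3 and the former carbonyl oxygen, and the diene `[CH2:1]=[CH:5][C:7](=[CH2:6])c1ccoc1`, whose two new double bonds end in the methylene carbons C6 and C1. C7 now bears the furan ring and a double bond to C6, and C5 bears its hydrogen and a double bond to C1.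

Gas phase, electronic energies, barriers from the reactant at its lowest located minimum; the geometries come from B3LYP-D3(BJ)/def2-SVP. At B3LYP-D3(BJ)/def2-SVP this step's barrier is 37.2 kcal/mol, at ωB97M-V/def2-TZVP 42.4 kcal/mol: a move by +5.2 kcal/mol. Eight of ten of the 476 steps of its class computed alike show a move between +4.9 kcal/mol and +7.3 kcal/mol, with a median of +5.8 kcal/mol: this step lies inside that span. The barrier at B3LYP-D3(BJ)/def2-SVP with the class's median added came within 1.5 kcal/mol of the barrier at ωB97M-V/def2-TZVP in eight of ten or more of these steps: allow for as much on a next step of the class. For this step the sum is 43.0 kcal/mol and the barrier at ωB97M-V/def2-TZVP 42.4 kcal/mol: 0.6 kcal/mol apart, within the allowance.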